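In this step, which of the two new bonds runs ahead of the other?

The reaction as drawn is `Brc1ccc(C[C:1]#[CH:2])cc1.C[BH:3]C>>C[B:3](C)[C:1](Cc1ccc(Br)cc1)=[CH2:2]`. The step drawn here, read from left to right, is a hydroboration of an alkyne by a free monomeric borane, boron and hydrogen adding to one side over four centres. Partner A is `[CH:2]#[C:1]Cc1ccc(Br)cc1`, which bears C1 and C2, and partner B is `C[BH:3]C`, which bears B3 and H3.

Reading the drawing: C1 is the alkyne carbon that carries a methylene group, and that methylene links to a benzene ring with bromine at the position across from it. C2 is the other alkyne carbon and carries one hydrogen of its own. B3 carries two methyl groups and H3. C1-B3 forms, C2-H3 forms and B3-H3 breaks: two bonds form and one breaks, all in the same step. C1-C2 is drawn triple on the left and double on the right.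

Open questions for later me: how long are the three reacting bonds at the saddle point? Which partner gives electrons? What does it cost to bend each partner into shape, and what do they get back from interacting? How high is the barrier, and where does the step end?

Geometry comes next. The saddle point shows C1-B3 at 1.79 Å and C2-H3 at 1.84 Å and B3-H3 at 1.25 Å at the transition state. For reference marks, the path runs out to C1-B3 at 1.58 Å at the product end of the path and C2-H3 at 1.09 Å, and it starts from B3-H3 at 1.21 Å at the reactant end of the path.

Lengths alone give me no common yardstick across three different bonds, and bond orders do. By bond order is meant the Wiberg bond order in the IAO basis, by charge the IAO charge, at B3LYP-D3(BJ)/def2-SVP. How far has each bond come? C1-B3 has covered 50% of the way to its product bond order at the transition state. C2-H3 has covered 13% of the way to its product bond order. B3-H3 has covered 22% of the way to its product bond order. As for the sequence, along the path C2-H3 lags behind C1-B3. The three forming and breaking bonds have made 28% of their change in bond order on average at the transition state, and this is an early transition state. Along the path the bonds change in one stage.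

Which partner gives electrons? The frontier orbitals offer two pairings. The gap from the HOMO of partner A to the LUMO of partner B at B3LYP-D3(BJ)/def2-SVP, 5.9 eV, is smaller than the gap from the HOMO of partner B to the LUMO of partner A at B3LYP-D3(BJ)/def2-SVP, 7.6 eV. On the actual flow of charge, partner A has given up 0.23 e of charge at the transition state.

Energies from here on. Unless the sentence names something else, read every energy as electronic energy at ωB97M-V/def2-TZVP on geometries from B3LYP-D3(BJ)/def2-SVP in the gas phase and every barrier as measured from the complex of the two partners.

What does it cost to bend each partner into shape? The electronic distortion energy of partner A at B3LYP-D3(BJ)/def2-SVP in the gas phase, 6.3 kcal/mol, is smaller than that of partner B, 19.2 kcal/mol. Set against those costs stands an electronic interaction energy of -25.5 kcal/mol between the two distorted partners at the transition state at B3LYP-D3(BJ)/def2-SVP in the gas phase.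

How high is the climb itself? In the calculation, with the saddle point and the minima on both sides kept as optimised at B3LYP-D3(BJ)/def2-SVP, the barrier in electronic energy above the complex of the two partners in the gas phase comes to 6.9 kcal/mol at B3LYP-D3(BJ)/def2-SVP, 7.0 kcal/mol at B3LYP/6-31G(d), 0.4 kcal/mol at PBE0-D3(BJ)/def2-SVP, 5.8 kcal/mol at ωB97X-D/def2-SVP and 7.6 kcal/mol at ωB97M-V/def2-TZVP.

Where does the step end? The calculation arrives at a reaction energy that comes to -43.9 kcal/mol between the minima at the two ends of the path, in electronic energy at ωB97M-V/def2-TZVP//B3LYP-D3(BJ)/def2-SVP in the gas phase.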